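`OC[C:1]([CH2:4][O:3][CH:2]=[CH2:9])=[CH2:7]`

I swapped the hydroxymethyl group on C1 for a 3-(trifluoromethyl)phenyl group: what changes in this rearrangement?

What does that one group on C1 do to the barrier and to the bonds at the transition state? Let us start from the drawing of the hydroxymethyl member, `OC[C:1]([CH2:4][O:3][CH:2]=[CH2:9])=[CH2:7]>>OC[C:1](=[CH2:4])[CH2:7][CH2:9][CH:2]=[O:3]`. Read the labels across the arrow. C9-C7 forms and O3-C4 breaks. C2-O3 rises to a double bond and C9-C2 drops to a single bond. C4-C1 rises to a double bond and C1-C7 drops to a single bond. The partner in the comparison is `[CH2:9]=[CH:2][O:3][CH2:4][C:1](=[CH2:7])c1cccc(C(F)(F)F)c1`, with the same reacting atoms; only the group on C1 differs.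

Now place the change. C1 stands between C4 and C7, so the group sits next to an atom that gains a bond and next to an atom that loses one. Neither the bond that forms nor the bond that breaks touches C1 itself. That leaves three questions open. Does the barrier move, and in which direction? Which bond has come further at each transition state? Where does each step end?

To compare heights we need a convention: barriers are counted from the reactant at its lowest located minimum; unless something else is named they are given in electronic energy, in the gas phase, at ωB97M-V/def2-TZVP//B3LYP-D3(BJ)/def2-SVP. For this pair, from the hydroxymethyl member to the 3-(trifluoromethyl)phenyl member the barrier in electronic energy above the reactant at its lowest located minimum at ωB97M-V/def2-TZVP//B3LYP-D3(BJ)/def2-SVP in the gas phase goes down by 2.0 kcal/mol, from 36.8 kcal/mol to 34.8 kcal/mol.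

Now the transition states. In each member the reacting atoms form a ring of six atoms, in a boat shape. Before we compare the bonds, a definition: the bond orders are of Wiberg's kind, in the IAO basis and the charges are IAO charges, at B3LYP-D3(BJ)/def2-SVP. C7 and C4 are the two neighbours of the group, so take C9-C7 and O3-C4 as a pair. In the calculation, at the transition state of the hydroxymethyl member, O3-C4 is further along than C9-C7. Turning to the trifluoromethyl-bearing partner, O3-C4 is further along than C9-C7 at the transition state of the 3-(trifluoromethyl)phenyl member.

Set side by side, the two members are about the same in the share of its change in bond order that C9-C7 has made, the share of its change in bond order that O3-C4 has made, the charge on C9, the charge on O3, the charge on C4 and the charge on C7, all at the transition state. As for the place of the saddle point on the path, the transition state is central in both members.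

Where does each step end? The reaction energy in electronic energy between the separate, relaxed molecules of the two sides at ωB97M-V/def2-TZVP//B3LYP-D3(BJ)/def2-SVP in the gas phase for the 3-(trifluoromethyl)phenyl member, -17.7 kcal/mol, is higher than that for the hydroxymethyl member, -19.1 kcal/mol.

Finally, the barrier in electronic energy above the reactant at its lowest located minimum at B3LYP-D3(BJ)/def2-SVP in the gas phase for the 3-(trifluoromethyl)phenyl member, 29.4 kcal/mol, is lower than that for the hydroxymethyl member, 30.5 kcal/mol.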